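Bonds to make in `[N-:4]=[N+:8]=[O:2].C[C:7]#[C:6]c1ccc(Cl)cc1>>C[c:7]1[n:4][n:8][o:2][c:6]1-c1ccc(Cl)cc1`: O2-C6 forms between the oxygen end of nitrous oxide and the alkyne carbon carrying the chlorophenyl ring, and N4-C7 forms between the terminal nitrogen and the alkyne carbon carrying the methyl group; as drawn, no bond has to break outright. Note to self on the partners. The first molecule is nitrous oxide, a chain of three atoms: N4 is double-bonded to N8, and N8 is double-bonded to O2. It is drawn with a formal negative charge on N4 and a formal positive charge on N8, and O2 is the end atom with no formal charge. The second molecule is an alkyne with a substituent at each end of its triple bond and no hydrogen on either triple-bond carbon. The methyl group sits on C7. On C6 sits a phenyl ring with its chlorine para to C6. C6-C7 is drawn as a triple bond in the alkyne and as a ring bond in the product. The product is neutral at every atom and holds one new five-membered ring, built from the three atoms of nitrous oxide and the two alkyne carbons. 39 reactions that we have computed ourselves make up a card (a summary in numbers, counted over reactions of one class) of this reaction's class: each is, as drawn, a 1,3-dipolar cycloaddition of nitrous oxide to an alkyne; they all pair nitrous oxide with a disubstituted alkyne. The level is ωB97M-V/def2-TZVP//B3LYP-D3(BJ)/def2-SVP in the gas phase, the energies are electronic, and a barrier counts from the separated molecules. With 29.0 kcal/mol as their median, eight of ten of the card's barriers fall between 27.3 kcal/mol and 30.2 kcal/mol. As an estimate for a member left out, the median of the others has a mean absolute error of 1.0 kcal/mol; for 95% of the members it lies within two kcal/mol. Without this reaction in the count the card's median, its estimate, is 28.9 kcal/mol. The barrier that the calculation finds for this reaction is 30.1 kcal/mol. Of the card's barriers eight in ten fill a range, and this one lies at its upper edge, within 0.1 kcal/mol of that end. The estimate stands 1.2 kcal/mol too low, which is about as large as the 1.0 kcal/mol that the card errs by on the mean. At the saddle point, O2-C6 spans 2.12 Å to 2.22 Å over the card's middle eight tenths, is estimated at 2.18 Å and calculated at 2.21 Å; N4-C7 spans 1.98 Å to 2.07 Å over the card's middle eight tenths, is estimated at 2.04 Å and calculated at 2.01 Å.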